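`N#CC[N:4]=[N+:5]=[N-:3].C/[CH:7]=[CH:8]/C=O>>C[C@H:7]1[N:4](CC#N)[N:5]=[N:3][C@@H:8]1C=O`

`N#CC[N:4]=[N+:5]=[N-:3].C/[CH:7]=[CH:8]/C>>C[C@H:7]1[N:4](CC#N)[N:5]=[N:3][C@@H:8]1C`

As drawn, from left to right, either reaction is a 1,3-dipolar cycloaddition of an azide to an alkene.

The single change between the two structures is the group on C8: a formyl group in the formyl member, a methyl group in the methyl member. The azide partner is the same in both, a chain of three nitrogen atoms, N4, N5 and N3, with a cyanomethyl group on N4. The alkene partner of the formyl member is crotonaldehyde, and that of the methyl member is a hydrocarbon with a methyl group at each end of its double bond. In each alkene, C7 carries a methyl group, and the group on C7 stands trans to the group on C8 across the double bond as drawn. In both members N4-C7 forms and N3-C8 forms, and no bond breaks. N4-N5 drops to a single bond, and C7-C8 drops to a single bond. The varied group stands directly on a reacting atom: C8 receives the new bond to N3. The cyano group lies further off, on the methylene carbon attached to N4. Each product is a triazoline, a five-membered ring of three nitrogen atoms and two carbon atoms, and the varied group remains on its ring carbon C8.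

No lower barrier is named where the two lie within 1.0 kcal/mol; the kind of energy and the medium stay the same throughout: electronic energy, in the gas phase; both levels use one set of geometries, optimised at B3LYP-D3(BJ)/def2-SVP; a barrier means, for both members, the height above the separated molecules. For the formyl member the barrier at B3LYP-D3(BJ)/def2-SVP is 11.1 kcal/mol, for the methyl member it is 12.5 kcal/mol: the formyl member has the lower barrier, by 1.4 kcal/mol. The barriers at ωB97M-V/def2-TZVP are 17.0 kcal/mol for the formyl member and 19.0 kcal/mol for the methyl member, a gap of 2.0 kcal/mol with the formyl member as the lower. From B3LYP-D3(BJ)/def2-SVP to ωB97M-V/def2-TZVP the formyl member's barrier moves by +5.9 kcal/mol and the methyl member's by +6.5 kcal/mol; taken as the methyl member's barrier less the formyl member's, the gap is +1.4 kcal/mol at B3LYP-D3(BJ)/def2-SVP and +2.0 kcal/mol at ωB97M-V/def2-TZVP, a move of 0.6 kcal/mol. For the 490 pairs counted in this class, which 505 reactions make up, the same change of level moves a barrier by 6.2 kcal/mol in the median and a pair's gap by 0.4 kcal/mol, sizes without sign; eight of ten gaps move by 0.8 kcal/mol or less; where the gap is called at B3LYP-D3(BJ)/def2-SVP, in 278 pairs, the order holds at ωB97M-V/def2-TZVP in 240, turns in none and is too close to call in 38; this pair is one of those counted. Should a further pair of this class come up, carry the gap over from B3LYP-D3(BJ)/def2-SVP to ωB97M-V/def2-TZVP unchanged and allow 0.8 kcal/mol, which covers eight cases of ten; the barriers themselves move at least twice as far: 6.2 kcal/mol in the median against 0.4 kcal/mol; the 0.8 kcal/mol comes from the spread of the gaps' moves and says nothing of the error of either level. The gap of this pair moves by 0.6 kcal/mol, which lies within the 0.8 kcal/mol that covers eight cases of ten; and the order stands: the lower barrier is the formyl member's at B3LYP-D3(BJ)/def2-SVP and at ωB97M-V/def2-TZVP.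

How often such an estimate holds was counted on some computed cases of the class; for further cases it may hold less often.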